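`Br[C:4]#[N+:6][O-:9].C[C:5](c1cc(F)cc(F)c1)=[CH2:8]`

Two bonds have to be made in this step, C4-C8 and O9-C5, and you can see both in `Br[C:4]#[N+:6][O-:9].C[C:5](c1cc(F)cc(F)c1)=[CH2:8]>>C[C@@:5]1(c2cc(F)cc(F)c2)[O:9][N:6]=[C:4](Br)[CH2:8]1`. Which bonds have to be broken? None outright, as drawn: C8-C5 drops to a single bond, and C4-N6 drops to a double bond. Now read the partners. C4 carries the bromine, N6 a formal plus charge and O9 a formal minus charge. C5 carries the methyl group and the difluorophenyl ring, and C8 is the methylene end. In the product, C4, N6, O9, C5 and C8 close a five-membered ring. The step drawn here, read from left to right, is a 1,3-dipolar cycloaddition of a nitrile oxide to an alkene.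

Where do the structures come from? The saddle point and the minima on both sides were optimised at B3LYP-D3(BJ)/def2-SVP, and every other level you meet here is a single point on those structures. At the saddle point, the reacting atoms form a ring of five atoms. So ask yourself two things: how high is the barrier at the level of the optimisation, and how far does the number differ from level to level?

Before any energy, one convention: unless something else is named, barriers are counted from the separated molecules and given in electronic energy, in the gas phase, at B3LYP-D3(BJ)/def2-SVP. For the level of the optimisation, the calculation gives a 3.3 kcal/mol barrier in electronic energy above the separated molecules at B3LYP-D3(BJ)/def2-SVP in the gas phase. The step as a whole comes to a -50.9 kcal/mol reaction energy in electronic energy between the separate, relaxed molecules of the two sides at B3LYP-D3(BJ)/def2-SVP in the gas phase.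

What happens if you change the basis set alone? You get a 5.3 kcal/mol barrier in electronic energy above the separated molecules at B3LYP-D3(BJ)/def2-TZVP//B3LYP-D3(BJ)/def2-SVP in the gas phase. From B3LYP-D3(BJ)/def2-SVP to B3LYP-D3(BJ)/def2-TZVP//B3LYP-D3(BJ)/def2-SVP the barrier, counted from the separated molecules, rises by 2.0 kcal/mol; both barriers are in electronic energy in the gas phase. For the whole step, this level yields a -47.4 kcal/mol reaction energy in electronic energy between the separate, relaxed molecules of the two sides at B3LYP-D3(BJ)/def2-TZVP//B3LYP-D3(BJ)/def2-SVP in the gas phase.

And a new functional on the original basis set? Here you find a 4.3 kcal/mol barrier in electronic energy above the separated molecules at PBE0-D3(BJ)/def2-SVP//B3LYP-D3(BJ)/def2-SVP in the gas phase. The whole step stands at a -57.3 kcal/mol reaction energy in electronic energy between the separate, relaxed molecules of the two sides at PBE0-D3(BJ)/def2-SVP//B3LYP-D3(BJ)/def2-SVP in the gas phase.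

Two levels remain, each pairing another functional with the basis set of the second level. Take the first of them: the computed figure is an 11.5 kcal/mol barrier in electronic energy above the separated molecules at M06-2X/def2-TZVP//B3LYP-D3(BJ)/def2-SVP in the gas phase. From B3LYP-D3(BJ)/def2-SVP to M06-2X/def2-TZVP//B3LYP-D3(BJ)/def2-SVP the barrier, counted from the separated molecules, rises by 8.2 kcal/mol; both barriers are in electronic energy in the gas phase. Its figure for the whole step is a -54.0 kcal/mol reaction energy in electronic energy between the separate, relaxed molecules of the two sides at M06-2X/def2-TZVP//B3LYP-D3(BJ)/def2-SVP in the gas phase.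

What about the last one? Its single point yields a 10.4 kcal/mol barrier in electronic energy above the separated molecules at ωB97X-D/def2-TZVP//B3LYP-D3(BJ)/def2-SVP in the gas phase. From B3LYP-D3(BJ)/def2-SVP to ωB97X-D/def2-TZVP//B3LYP-D3(BJ)/def2-SVP the barrier, counted from the separated molecules, rises by 7.1 kcal/mol; both barriers are in electronic energy in the gas phase. You close the list with a -53.4 kcal/mol reaction energy in electronic energy between the separate, relaxed molecules of the two sides at ωB97X-D/def2-TZVP//B3LYP-D3(BJ)/def2-SVP in the gas phase.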